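In `C[C:2]#[N+:1][CH2-:4]` a methyl group sits on C2, the formal positive charge lies on N1, and the formal negative charge on the unsubstituted methylene end C4. In `CCS[CH:9]=[CH2:7]` the ethylthio group sits on C9, while C7 is a plain methylene end. C2-C7 forms and C4-C9 forms, and a five-membered ring results, `CCS[C@@H:9]1[CH2:4][N:1]=[C:2](C)[CH2:7]1`, in which the sulfur substituent stands on the carbon next to C4.

The forecaster reasoned that two new sigma bonds replace two weaker pi bonds and that the charge separation of the dipole is quenched, so the product should lie strongly below the reactants. The forecaster thought that the sulfur lone pair would feed density into the alkene and make it a poorer electrophile toward a dipole with a high-lying filled orbital. It reasoned further that joining C4 to the substituted carbon C9 should be the less favourable orientation, so the barrier was expected to be moderate yet surmountable.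

A convention comes before any energy: unless something else is named, an energy here is an electronic energy at ωB97M-V/def2-TZVP on geometries from B3LYP-D3(BJ)/def2-SVP in the gas phase, and a barrier is counted from the separated molecules. For the saddle point the calculation finds a barrier in electronic energy above the separated molecules at ωB97M-V/def2-TZVP//B3LYP-D3(BJ)/def2-SVP in the gas phase that comes to 4.6 kcal/mol. The blind forecast of 12.0 kcal/mol for the barrier in electronic energy above the separated molecules at ωB97M-V/def2-TZVP//B3LYP-D3(BJ)/def2-SVP in the gas phase came out 7.4 kcal/mol too high. The other side of the step has a reaction energy in electronic energy between the separate, relaxed molecules of the two sides at ωB97M-V/def2-TZVP//B3LYP-D3(BJ)/def2-SVP in the gas phase that comes to -78.0 kcal/mol. On the reaction energy, the blind forecast of -60.0 kcal/mol for the reaction energy in electronic energy between the separate, relaxed molecules of the two sides at ωB97M-V/def2-TZVP//B3LYP-D3(BJ)/def2-SVP in the gas phase came out 18.0 kcal/mol too high.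

The same saddle point carries other numbers once the kind of energy is changed. Zero-point energy is the vibrational energy that a molecule keeps even in its lowest vibrational state. Going from electronic energy to electronic energy with zero-point energy at B3LYP-D3(BJ)/def2-SVP in the gas phase raises the barrier, counted from the separated molecules, by 1.2 kcal/mol. For the enthalpy, going from electronic energy to enthalpy at B3LYP-D3(BJ)/def2-SVP in the gas phase moves the barrier, counted from the separated molecules, by 0.7 kcal/mol, which counts as about the same. With the harmonic free energy, going from electronic energy to free energy (harmonic, 1 atm) at B3LYP-D3(BJ)/def2-SVP in the gas phase raises the barrier, counted from the separated molecules, by 13.2 kcal/mol. Treating the low modes after Grimme and changing the standard state leads to a barrier in free energy (low modes after Grimme, 1 M) above the separated molecules at ωB97M-V/def2-TZVP//B3LYP-D3(BJ)/def2-SVP in the gas phase that comes to 16.6 kcal/mol.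

The starting point of the count is the remaining choice. The two partners form a complex on the way to the saddle point, and from there the computed climb is a barrier in electronic energy above the complex of the two partners at ωB97M-V/def2-TZVP//B3LYP-D3(BJ)/def2-SVP in the gas phase that comes to 7.6 kcal/mol.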